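Take this step and begin with what sits on the reacting atoms as drawn: `C#C[C:3](=[C:9]=O)[CH3:4]>>C#C[C:3]([CH:9]=O)=[CH2:4]`. A carbon-hydrogen bond forms, a carbon-hydrogen bond breaks, a carbon-carbon single bond becomes a double bond and a carbon-carbon double bond becomes a single bond: this step and the other members of its class, steps that start from one molecule, taken from a public data set and computed anew, share this pattern of bonds. Of a structure only the changing bonds, and which of them have an atom in common, decide on membership; 8 non-hydrogen atoms is the largest member's size.

What do you have on the left? A ketene: C3 is double-bonded to C9, and C9 is double-bonded to the oxygen. C3 also carries two groups, an ethynyl group and a methyl group, and the methyl carbon is C4. Notice that C9 bears no hydrogen in the reactant, while C4 bears three. Which hydrogen takes part? H4, one of the three on C4. Where does it go? To C9, so it passes between two atoms that are both neighbours of C3. The C4-H4 bond breaks and the C9-H4 bond forms. C3-C4 rises to a double bond, and C3-C9 drops to a single bond. At the saddle point, C3, C4, H4 and C9 make up a ring of four atoms. What is new in the product? C4 is now a methylene end, double-bonded to C3, and C9 is now an aldehyde carbon bearing the former H4.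

Counted from the minimum at the reactant end of the path: electronic energies, gas phase, geometries from B3LYP-D3(BJ)/def2-SVP throughout. The barrier of this step: 74.5 kcal/mol at M06-2X/def2-TZVP; 73.0 kcal/mol at ωB97M-V/def2-TZVP; the move, -1.5 kcal/mol. The class's own record, 194 steps computed alike: a median move of -1.3 kcal/mol, eight of ten from -1.9 kcal/mol to -0.7 kcal/mol: this step lies inside that span. What carries over to a next step computed alike is the barrier at M06-2X/def2-TZVP plus the class's median, with an allowance of 0.6 kcal/mol, as an estimate of the barrier at ωB97M-V/def2-TZVP: in the class itself that held for eight of ten or more of the steps. With nothing added this step's barriers at M06-2X/def2-TZVP and at ωB97M-V/def2-TZVP lie 1.5 kcal/mol apart; the sum with the median, 73.2 kcal/mol, is 0.2 kcal/mol off, within the allowance. This step is itself among the 194 steps counted.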